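As drawn, the diene `[CH2:8]=[CH:2]/[CH:3]=[CH:9]/[N+](=O)[O-]` carries a nitro group on C9, one end of the four-carbon chain C9, C3, C2, C8, whose other end is an unsubstituted methylene. In the alkene partner `[CH2:4]=[CH:7]C(=O)C(F)(F)F`, C7 bears the trifluoromethyl ketone group and C4 is again a plain methylene. The product `O=C([C@H:7]1[CH2:4][CH2:8][CH:2]=[CH:3][C@@H:9]1[N+](=O)[O-])C(F)(F)F` is a cyclohexene. C8-C4 and C9-C7 are the two new bonds, and C2-C3 rises to a double bond. C8-C2, C3-C9 and C4-C7 each drop to a single bond. The nitro-bearing and the acyl-bearing carbon thereby become neighbours in the ring. The reacting atoms form a ring of six at the saddle point, which is of the exo kind, with the ketone carbonyl group s-cis to the reacting C4-C7 double bond.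

The forecaster reasoned that both partners are drained of electron density by their substituents. It reasoned that such a pairing would be mismatched, so that the barrier should lie somewhat above that of an ordinary case. Uneven formation of the two new bonds was expected to give some relief. For the reaction energy, the forecaster argued that turning two pi bonds into two sigma bonds should release much energy, but that lost conjugation and two adjacent substituents would trim the release.

A convention is needed before any energy: what follows is electronic energy at ωB97M-V/def2-TZVP on geometries from B3LYP-D3(BJ)/def2-SVP in the gas phase wherever nothing else is named, with each barrier counted from the separated molecules. For this saddle point the calculation gives a 16.5 kcal/mol barrier in electronic energy above the separated molecules at ωB97M-V/def2-TZVP//B3LYP-D3(BJ)/def2-SVP in the gas phase. On the height of the climb, the blind forecast of 21.0 kcal/mol for the barrier in electronic energy above the separated molecules at ωB97M-V/def2-TZVP//B3LYP-D3(BJ)/def2-SVP in the gas phase was 4.5 kcal/mol too high. Across the whole step the calculation finds a reaction energy in electronic energy between the separate, relaxed molecules of the two sides at ωB97M-V/def2-TZVP//B3LYP-D3(BJ)/def2-SVP in the gas phase that comes to -47.5 kcal/mol. The blind forecast of -34.0 kcal/mol for the reaction energy in electronic energy between the separate, relaxed molecules of the two sides at ωB97M-V/def2-TZVP//B3LYP-D3(BJ)/def2-SVP in the gas phase was 13.5 kcal/mol too high.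

The same saddle point carries other numbers once the kind of energy is changed. As a start, going from electronic energy to electronic energy with zero-point energy at B3LYP-D3(BJ)/def2-SVP in the gas phase raises the barrier, counted from the separated molecules, by 1.9 kcal/mol. The enthalpy of activation is the difference in enthalpy between the saddle point and the starting molecules, thermal terms included. Here going from electronic energy to enthalpy at B3LYP-D3(BJ)/def2-SVP in the gas phase raises the barrier, counted from the separated molecules, by 1.1 kcal/mol. The free energy comes next: going from electronic energy to free energy (harmonic, 1 atm) at B3LYP-D3(BJ)/def2-SVP in the gas phase raises the barrier, counted from the separated molecules, by 15.7 kcal/mol. With the low modes treated otherwise, going from electronic energy to free energy (low modes after Grimme, 1 atm) at B3LYP-D3(BJ)/def2-SVP in the gas phase raises the barrier, counted from the separated molecules, by 16.5 kcal/mol. A change of standard state leaves a 30.3 kcal/mol barrier in free energy (harmonic, 1 M) above the separated molecules at ωB97M-V/def2-TZVP//B3LYP-D3(BJ)/def2-SVP in the gas phase.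

The level of theory remains, and with the saddle point and the minima on both sides kept as optimised at B3LYP-D3(BJ)/def2-SVP, the barrier in electronic energy above the separated molecules in the gas phase comes to 8.4 kcal/mol at B3LYP-D3(BJ)/def2-SVP, 7.8 kcal/mol at B3LYP-D3(BJ)/6-31G(d), 13.0 kcal/mol at ωB97X-D/def2-SVP, 17.4 kcal/mol at ωB97X-D/def2-TZVP and 16.5 kcal/mol at ωB97M-V/def2-TZVP. Within that series, set against B3LYP-D3(BJ)/def2-SVP, ωB97X-D/def2-SVP//B3LYP-D3(BJ)/def2-SVP raises the barrier, counted from the separated molecules, by 4.6 kcal/mol, both in electronic energy in the gas phase. In the triple-zeta basis, set against B3LYP-D3(BJ)/def2-SVP, ωB97X-D/def2-TZVP//B3LYP-D3(BJ)/def2-SVP raises the barrier, counted from the separated molecules, by 9.0 kcal/mol, both in electronic energy in the gas phase.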